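Both channels begin at one and the same reactant, `N[C:5](=O)[CH2:9]/[C:8](O)=[CH:3]/O`, and both are rearrangements that give one molecule. In the reactant the amide carbon C5 is bonded to the methylene carbon C9, C9 is bonded to C8, and C8 carries a hydroxyl group and a double bond to C3, which carries a hydroxyl group of its own. In both channels the bond C9-C5 breaks and the amide group is attached elsewhere on the three-carbon unit. In both, C8-C3 drops to a single bond. In both, the reacting atoms C5, C9, C8 and C3 form a ring of four atoms at the transition state.

The fork lies in where C5 is attached in the product and in what becomes of C9. In channel 1, `N[C:5](=O)[CH2:9]/[C:8](O)=[CH:3]/O>>N[C:5](=O)[C:8]1(O)[CH:3](O)[CH2:9]1`, the bond C5-C8 forms and so does C9-C3. The product `N[C:5](=O)[C:8]1(O)[CH2:9][CH:3]1O` is thus a cyclopropane made of C8, C3 and C9, with the amide group and a hydroxyl group on C8. In channel 2, `N[C:5](=O)[CH2:9]/[C:8](O)=[CH:3]/O>>N[C:5](=O)[C@@H:3](O)[C:8](O)=[CH2:9]`, the bond C5-C3 forms, and C9-C8 rises to a double bond. The product `[CH2:9]=[C:8](O)[C@H:3](O)[C:5](N)=O` is an open chain with a terminal methylene group at C9. Channel 1 has two bonds that form and one that breaks; channel 2 has one of each. Three questions are open. How far has each of these bonds changed at its saddle point? How evenly are the changes shared among them? How high is each barrier?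

A word on the measure used: bond orders are Wiberg bond orders in the IAO basis, at B3LYP-D3(BJ)/def2-SVP on the data set's geometries. For the saddle point of channel 1, C5-C8 has made 80% of its change in bond order at the transition state of channel 1, and C9-C3 has made 44% of its change in bond order. C9-C5 has made 13% of its change in bond order. Among these three bonds, at the transition state of channel 1, C9-C3 is less advanced than C5-C8, and at the transition state of channel 1, C9-C3 is further along than C9-C5. Over the set, on average the three forming and breaking bonds stand at 46% of their change in bond order at the transition state of channel 1.

Channel 2 has two bonds to ask about. At its saddle point, C5-C3 has made 63% of its change in bond order at the transition state of channel 2, and C9-C5 has made 39% of its change in bond order. The comparison of the two is plain: C5-C3 is further along than C9-C5 at the transition state of channel 2. As to the mean, on average the two forming and breaking bonds stand at 51% of their change in bond order at the transition state of channel 2. On the position of the two saddle points between their two sides, the transition state is central in both channels.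

The energies need their convention before any of them is named: what follows is electronic energy at B3LYP-D3/TZVP in the gas phase wherever nothing else is named, with each barrier counted from the reactant as the data set optimised it on its own. The energies are the RGD1 data set's own, at B3LYP-D3/TZVP; the set assigned each saddle point to its reaction with a trained classifier and reports no path followed from any of them at a DFT level; bond orders and charges are ours, at B3LYP-D3(BJ)/def2-SVP on the data set's geometries. What is shown below is therefore a pair of computed barriers with the assignment just described, and nothing beyond that.

On the heights, from channel 1 to channel 2 the barrier in electronic energy at B3LYP-D3/TZVP in the gas phase (above the reactant as the data set optimised it on its own) goes down by 3.3 kcal/mol, from 82.5 kcal/mol to 79.2 kcal/mol. The verdict of the calculation is that channel 2 has the lower barrier of the two channels told here.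

What sets the two transition states apart? The evenness of the bond changes is one point on which the channels can be set side by side: the synchronicity at the transition state of channel 2, 0.77, is larger than that at the transition state of channel 1, 0.62. The other point is the energy of the product side, where a three-membered ring stands against an open chain: the reaction energy in electronic energy at B3LYP-D3/TZVP in the gas phase (between the molecules of the two sides, each as the data set optimised it on its own) on channel 2, 2.3 kcal/mol, is lower than that on channel 1, 15.7 kcal/mol.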